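I look at what the forecaster looked at, the bare drawing: `CCOC(=O)C[S:5]CC.FC(F)(F)[C:4](=[O:1])[O:6][OH:2]>>CCOC(=O)C[S@@:5](CC)=[O:2].FC(F)(F)[C:4]([OH:1])=[O:6]`. My first line is the forecaster's first thought: S5 should attack the terminal peroxide oxygen O2. Then O2-O6 should break. H2 should swing over to O1, and the leaving part would depart as a neutral acid.

I fix the players before going on. Partner A is `CCOC(=O)C[S:5]CC`, which bears S5, and partner B is `[O:1]=[C:4]([O:6][OH:2])C(F)(F)F`, which bears O1, O2, C4, O6 and H2. As drawn, from left to right, this step is an oxidation of a sulfide or thiophene at sulfur by a peracid. The barrier is computed for the neutral sulfide and the neutral peracid in the gas phase, so it gives no rate, and this step alone does not show how a sulfide compares with its sulfoxide.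

I read the drawing atom by atom. S5 carries an ethyl group and a methylene that leads to the ester group. C4 carries the trifluoromethyl group and O1, its carbonyl oxygen. O6 joins C4 to O2, and H2 sits on O2. Two bonds form, S5-O2 and H2-O1. Two bonds break, O2-H2 and O2-O6. That much the drawing gives me.

Back to the forecaster. The forecaster reasoned that the trifluoromethyl group on C4 would pull electron density from the carbonyl and from O6. It argued that O2-O6 would then be polarised and easy to break. The forecaster judged this peracid a strong oxygen donor with a lowered barrier. It expected a low intrinsic electronic barrier. The forecaster reasoned that the bulk of the free-energy cost would come from bringing two molecules together. It argued that freezing their motions in a tight cyclic arrangement would be the price. The forecaster concluded with a single figure for the barrier.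

Next, the shape. The forecaster expected the reactive peroxide to reach the transition state before much reorganisation. It pictured O2-O6 stretched but unbroken and S5-O2 long. H2 should stay essentially bonded to O2, and the incipient bond to O1 should still be long. The forecaster concluded that the transition state would be early. It guessed one length for O2-H2 and one for H2-O1.

Now I go to the calculation. The height comes first. What follows is free energy (low modes after Grimme, 1 atm) at ωB97M-V/def2-TZVP on geometries from B3LYP-D3(BJ)/def2-SVP in the gas phase, with each barrier counted from the separated molecules, wherever nothing else is named. The climb comes out as a 20.8 kcal/mol barrier above the separated molecules, in free energy (low modes after Grimme, 1 atm) at ωB97M-V/def2-TZVP//B3LYP-D3(BJ)/def2-SVP in the gas phase. The blind forecast of 18.0 kcal/mol for the barrier in free energy (low modes after Grimme, 1 atm) above the separated molecules at ωB97M-V/def2-TZVP//B3LYP-D3(BJ)/def2-SVP in the gas phase was 2.8 kcal/mol too low.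

What does the climb cost each molecule? The electronic distortion energy of partner A at B3LYP-D3(BJ)/def2-SVP in the gas phase, 0.5 kcal/mol, is smaller than that of partner B, 17.2 kcal/mol. Between the two stands an electronic interaction energy of -23.1 kcal/mol between the two distorted partners at the transition state at B3LYP-D3(BJ)/def2-SVP in the gas phase. The orbitals come next. The gap from the HOMO of partner A to the LUMO of partner B at B3LYP-D3(BJ)/def2-SVP, 4.5 eV, is smaller than the gap from the HOMO of partner B to the LUMO of partner A at B3LYP-D3(BJ)/def2-SVP, 8.4 eV. The whole step carries a reaction energy of -46.2 kcal/mol between the separate, relaxed molecules of the two sides, in free energy (low modes after Grimme, 1 atm) at ωB97M-V/def2-TZVP//B3LYP-D3(BJ)/def2-SVP in the gas phase.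

Now the geometry. The saddle point has a single imaginary frequency of 269i cm-1. I start with the hydrogen. The peracid has O2-H2 measuring 1.00 Å at the reactant end of the path. At the saddle point I find O2-H2 measuring 0.99 Å at the transition state. The forecast of 1.01 Å for O2-H2 was 0.02 Å too long, which counts as a hit.

Next, the oxygen that receives it. The structure shows H2-O1 measuring 1.84 Å. The forecast of 1.75 Å for H2-O1 was 0.09 Å too short, which counts as a hit. The same contact ends with H2-O1 measuring 1.03 Å at the product end of the path.

Now the heavy atoms. The peroxide link starts with O2-O6 measuring 1.43 Å at the reactant end of the path and reaches O2-O6 measuring 1.74 Å at the transition state. The sulfur contact shows S5-O2 measuring 2.29 Å, and the path ends with S5-O2 measuring 1.53 Å at the product end of the path.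

How far has each bond come? Charges are IAO charges and bond orders are Wiberg bond orders in the IAO basis, at B3LYP-D3(BJ)/def2-SVP. The forming pair stands at an S5-O2 bond order of 0.36 at the transition state and an H2-O1 bond order of 0.08. I turn to the breaking pair. The bond order of O2-O6 at the transition state, 0.59, is smaller than that of O2-H2, 0.77. On the sulfur I find 0.13 e on S5 at the reactant end of the path and 0.33 e on S5 at the transition state. On the transferred oxygen I find -0.32 e on O2 at the reactant end of the path and -0.40 e on O2 at the transition state.

I put each bond on a scale from start to finish. S5-O2 has made 28% of its change in bond order, and O2-O6 has made 39% of its change in bond order. H2-O1 has made 12% of its change in bond order, and O2-H2 has made -4% of its change in bond order. On average the four forming and breaking bonds stand at 19% of their change in bond order, with a synchronicity of 0.48 at the transition state. Then the motion across the saddle. Of the stretching of the four forming and breaking bonds in the imaginary mode, S5-O2 makes up 54%, and of the stretching of the four forming and breaking bonds in the imaginary mode, O2-O6 makes up 45%. Then the sequence. Along the path O2-O6 changes before O2-H2, and along the path H2-O1 and O2-H2 change together. The path has a single stage. As for the look of the transition state, the blind forecast that the transition state would be early holds: this is an early transition state.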